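`C[CH:9](C)[C:6](=O)[CH:3]=[CH2:7]`

Start with what you can see on the drawing. C6 is a carbonyl carbon: it carries the oxygen and is bonded to C9 and C3. C9 is the central carbon of an isopropyl group, with two methyl groups and one hydrogen on it. C3 is the inner carbon of a vinyl group, and C7 is its methylene end. Here is the step: `C[CH:9](C)[C:6](=O)[CH:3]=[CH2:7]>>C[CH:9](C)[CH2:7][CH:3]=[C:6]=O`. What has to change? C9-C7 forms and C9-C6 breaks, so the isopropyl group moves from C6 to C7. C3-C7 drops to a single bond, C6-C3 rises to a double bond, and C6 becomes the central carbon of a ketene. At the transition state the reacting atoms C9, C6, C3 and C7 form a ring of four atoms.

What might you make of this from the structures alone? The forecaster reasoned that the migrating carbon could not keep good overlap with C6 and C7 at once. It reasoned that C9-C6 would largely break before C9-C7 had much substance, and that the path would therefore run in two stages. The forecaster assumed the ketene to be less stable than the conjugated enone, so it expected an uphill step with a late transition state. The barrier was expected to come close to the cost of severing the bond between the acyl carbon and the alkyl carbon, offset slightly by incipient bonding to C7.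

Now turn to the calculation. Energies are given in electronic energy at B3LYP-D3(BJ)/def2-SVP in the gas phase, unless something else is named, and a barrier is counted from the minimum at the reactant end of the path. In the same way, charges are IAO charges and bond orders are Wiberg bond orders in the IAO basis.

Take C9 and its two partners, C6 and C7. At 3% of the stretch of the path in which the bonds change the electronic energy at B3LYP-D3(BJ)/def2-SVP in the gas phase is 29.3 kcal/mol above the minimum at the reactant end of the path, with C9-C7 at 2.60 Å (bond order 0.01), C9-C6 at 1.73 Å (0.85).

Where does the transition state lie? The transition state comes at 52% of the stretch of the path in which the bonds change. The blind forecast that the transition state would be late does not hold: judged by how far the bond changes have come at the transition state, 49% on average (under 40% early, over 60% late), the transition state is central; the per cent of the stretch says where it lies on the way, which is another measure.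

And the sequence of the two bonds at C9? C9-C7 reaches half of its change at 57% of the stretch of the path in which the bonds change. C9-C6 reaches half of its change at 48% of that stretch. The blind forecast that C9-C6 would change before C9-C7 along the path has the numbers leaning in its favour: they put C9-C6 ahead, though not by enough on every measure for a firm call.

How many stages does the path have? The forecast that the path would run in two stages does not hold: the path has a single stage.

Go on past the saddle point and look at C9-C7 and C9-C6 once more. At 76% of the stretch of the path in which the bonds change the electronic energy at B3LYP-D3(BJ)/def2-SVP in the gas phase is 67.0 kcal/mol above the minimum at the reactant end of the path, with C9-C7 at 2.10 Å (bond order 0.81), C9-C6 at 2.39 Å (0.08). The point at 76% of that stretch is not the path's end: its energy stands 62.2 kcal/mol above the minimum at the product end of the path. The step carries a 4.8 kcal/mol reaction energy in electronic energy between the minima at the two ends of the path at B3LYP-D3(BJ)/def2-SVP in the gas phase.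

How high is the barrier? The calculation gives a 91.8 kcal/mol barrier in electronic energy above the minimum at the reactant end of the path at ωB97M-V/def2-TZVP//B3LYP-D3(BJ)/def2-SVP in the gas phase. Beside it stands an 86.8 kcal/mol barrier in electronic energy above the minimum at the reactant end of the path at B3LYP-D3(BJ)/def2-SVP in the gas phase. The blind forecast of 52.0 kcal/mol for the barrier in electronic energy above the minimum at the reactant end of the path at B3LYP-D3(BJ)/def2-SVP in the gas phase was 34.8 kcal/mol too low.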